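`C[C:4](C)=[CH:9]N.N=[C:2]=[O:7]`

Two bonds have to be made in this step: C4-C2 forms between the dimethyl-bearing alkene carbon and the central carbon of the second molecule, and C9-O7 forms between the amino-bearing alkene carbon and the oxygen. Nothing is broken outright. The drawn structures show instead that C4-C9 drops to a single bond, and that C2-O7 drops to a single bond as well. The starting molecules are `C[C:4](C)=[CH:9]N` and `N=[C:2]=[O:7]`, and the whole change is written `C[C:4](C)=[CH:9]N.N=[C:2]=[O:7]>>[H]/N=[C:2]1\[O:7][CH:9](N)[C:4]1(C)C`. In the product `[H]/N=[C:2]1\[O:7][CH:9](N)[C:4]1(C)C` the atoms C2, O7, C9 and C4 are joined in turn, so a ring has closed; the nitrogen that was doubly bonded to C2 keeps its double bond and stays outside that ring, while C4 keeps both methyl groups and C9 its amino group. At the saddle point the reacting atoms form a ring of four atoms.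

The saddle point and the minima on both sides of it were optimised at one level only, and every other level enters as a single point on those structures. How high is the barrier, and by how much does the number differ when these structures are evaluated at another level? An energy needs its convention: the level is B3LYP-D3(BJ)/def2-SVP in the gas phase and the energies are given in electronic energy, unless something else is named; a barrier is counted from the separated molecules.

The shifts come before the barriers themselves. The nearest level by name is taken at the start: set against B3LYP-D3(BJ)/def2-SVP, B3LYP/def2-SVP//B3LYP-D3(BJ)/def2-SVP raises the barrier, counted from the separated molecules, by 6.0 kcal/mol, both in electronic energy in the gas phase. Next comes a level with a different name in both parts: set against B3LYP-D3(BJ)/def2-SVP, M06-2X/def2-TZVP//B3LYP-D3(BJ)/def2-SVP raises the barrier, counted from the separated molecules, by 1.2 kcal/mol, both in electronic energy in the gas phase. For the remaining level, set against B3LYP-D3(BJ)/def2-SVP, ωB97M-V/def2-TZVP//B3LYP-D3(BJ)/def2-SVP moves the barrier, counted from the separated molecules, by 0.3 kcal/mol, which counts as about the same, both in electronic energy in the gas phase.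

Now the barriers, in the same order of levels. At the geometry's own level the calculation finds a 23.6 kcal/mol barrier in electronic energy above the separated molecules at B3LYP-D3(BJ)/def2-SVP in the gas phase. The single point on the same structures yields a 29.6 kcal/mol barrier in electronic energy above the separated molecules at B3LYP/def2-SVP//B3LYP-D3(BJ)/def2-SVP in the gas phase. The third value for this four-atom ring closure is a 24.8 kcal/mol barrier in electronic energy above the separated molecules at M06-2X/def2-TZVP//B3LYP-D3(BJ)/def2-SVP in the gas phase. The series closes with a 23.3 kcal/mol barrier in electronic energy above the separated molecules at ωB97M-V/def2-TZVP//B3LYP-D3(BJ)/def2-SVP in the gas phase.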